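`N#CC[NH:9][CH3:8]`

N9-H8 has to be made and C8-H8 has to be broken in this step: `N#CC[NH:9][CH3:8]>>N#CC[NH2+:9][CH2-:8]`. In this step a hydrogen-nitrogen bond forms and a carbon-hydrogen bond breaks; the steps of its class, steps that start from one molecule, taken from two public data sets and computed anew, all share this pattern of bonds between the same elements. Membership goes by the changing bonds and by which of them share an atom, not by what else the molecule bears; the largest member has 9 non-hydrogen atoms. The reactant is a small open-chain secondary amine. Counting the cyano nitrogen, it has five non-hydrogen atoms and no ring. Its amine nitrogen, N9, carries three things: one hydrogen, a methyl group and a cyanomethyl group, whose methylene carbon links N9 to the cyano group. C8 is the carbon of that methyl group, and it carries three hydrogens, one of them H8. The molecule is neutral and has no formal charges anywhere. C8 and N9 are bonded directly to each other, so H8 has to travel between two neighbouring atoms. No second molecule takes part: the hydrogen that leaves C8 is the hydrogen that arrives on N9. In the product, the new N9-H8 bond gives N9 two hydrogens and a positive formal charge, while C8, now a methylene end, bears two hydrogens and a negative formal charge, with the two opposite charges on adjacent atoms. Electronic energies in the gas phase, barriers from the minimum at the reactant end of the path; both levels on geometries from B3LYP-D3(BJ)/def2-SVP. From B3LYP-D3(BJ)/def2-SVP to ωB97M-V/def2-TZVP this step's barrier goes from 86.6 kcal/mol to 85.1 kcal/mol: by -1.5 kcal/mol. Its class, 223 steps computed alike, has a median of -0.8 kcal/mol for that change, with eight of ten from -2.2 kcal/mol to +1.9 kcal/mol: this step lies inside that span. The class moves by -0.8 kcal/mol in the median, by less than its allowance; on a single step the median may help or not; for a next step computed alike expect the barrier at ωB97M-V/def2-TZVP within 2.7 kcal/mol of its barrier at B3LYP-D3(BJ)/def2-SVP plus the class's median: in the class itself that held for eight of ten or more of the steps. With nothing added this step's barriers at B3LYP-D3(BJ)/def2-SVP and at ωB97M-V/def2-TZVP lie 1.5 kcal/mol apart; the class's median added gives a sum of 85.8 kcal/mol, 0.7 kcal/mol away: within the allowance. This step belongs to the 223 steps counted.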